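The ring of atoms in which the bonds change is drawn on the left of this reaction: `N#CC[C@@H:8]1[CH:1]=[CH:9][CH2:2][S@@:7](=O)[O:4]1>>N#CC/[CH:8]=[CH:1]/[CH:9]=[CH2:2].O=[S:7]=[O:4]`.

As drawn, from left to right, this step is a retro-hetero-Diels-Alder loss of sulfur dioxide from a sultine to a diene.

What is the reactant? The sultine has a six-membered ring that runs from O4 through S7, C2, C9 and C1 to C8, and C8 closes back onto O4. C9 and C1 share the ring's double bond. S7 bears a second oxygen outside the ring, C2 is a methylene, and C8 bears one hydrogen and the cyanomethyl group. S7 and C8 are both drawn as stereocentres.

Which bonds break? Two do: C2-S7, between the methylene and sulfur, and C8-O4, between the ring carbon and the ring oxygen.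

What is new in the products? C2-C9 rises to a double bond, C1-C8 rises to a double bond, and C9-C1 drops to a single bond. C2 now ends the open chain as a terminal methylene, and C8 bears the cyanomethyl group on a trans double bond. O4-S7 rises to a double bond, and S7 now bears two doubly bonded oxygens.

What shape does the saddle point have? The reacting atoms form a ring of six atoms there, and the shape is exo.

B3LYP-D3(BJ)/def2-SVP, gas phase, for energies, geometries and harmonic frequencies alike; in this class one molecule passes through the saddle point, and both barriers count from the reactant at its lowest located minimum.

At absolute zero the vibrations still hold energy, the zero-point energy; its change up to the saddle point corrects the electronic barrier.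

In electronic energy the barrier is 21.2 kcal/mol, with zero-point energy 19.4 kcal/mol: this step's correction comes to -1.8 kcal/mol.

Four in five of 324 counted steps of the class show a correction from -1.9 kcal/mol to -1.5 kcal/mol, median -1.7 kcal/mol; this step's correction lies inside that range.

The rule to carry over: electronic barrier less 1.7 kcal/mol gives the barrier with zero-point energy, within 0.2 kcal/mol for at least four in five counted steps.

What the median correction gives here, 19.5 kcal/mol, misses the computed 19.4 kcal/mol by 0.1 kcal/mol: inside the margin.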